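In `C1CC1[N+:2](=[CH2:8])[O-:6]` a cyclopropyl group sits on N2, the methylene end C8 carries two hydrogens, and O6 bears the formal negative charge. In `c1cncc(C[C:3]#[CH:7])c1` C7 carries a hydrogen, and C3 carries a methylene link to a pyridine ring. The step as drawn is `C1CC1[N+:2](=[CH2:8])[O-:6].c1cncc(C[C:3]#[CH:7])c1>>c1cncc(C[C:3]2=[CH:7][CH2:8][N:2](C3CC3)[O:6]2)c1`. Two bonds must form, C8-C7 and O6-C3, while C8-N2 drops to a single bond and C3-C7 drops from a triple to a double bond. The step drawn here, read from left to right, is a 1,3-dipolar cycloaddition of a nitrone to an alkyne.

What can be foreseen from the structures alone? The forecaster reasoned that the alkyne had no conjugating acceptor to speed the step. It judged that the cyclopropyl group and the bare methylene end would add small cost. It reasoned that bending the linear alkyne would be the main expense. For the energy of the whole step, the forecaster argued that two pi bonds would be traded for two sigma bonds. Losing the charge-separated nitrone should also help, and the forecaster expected an exothermic step.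

A sceptic first asks what a barrier is counted in, and from where. Here the level is ωB97M-V/def2-TZVP//B3LYP-D3(BJ)/def2-SVP in the gas phase, energies are told in electronic energy and a barrier is measured from the separated molecules, save where something else is named. On those terms the saddle point comes with a 10.1 kcal/mol barrier at ωB97M-V/def2-TZVP//B3LYP-D3(BJ)/def2-SVP in the gas phase, in electronic energy, above the separated molecules. The blind forecast of 19.0 kcal/mol for the barrier in electronic energy above the separated molecules at ωB97M-V/def2-TZVP//B3LYP-D3(BJ)/def2-SVP in the gas phase was 8.9 kcal/mol too high.

Is that bare figure the one to trust? Zero-point energy is the first thing to check, and the calculation finds an 11.3 kcal/mol barrier at ωB97M-V/def2-TZVP//B3LYP-D3(BJ)/def2-SVP in the gas phase, in electronic energy with zero-point energy, above the separated molecules. Enthalpy is next, with a 10.8 kcal/mol barrier at ωB97M-V/def2-TZVP//B3LYP-D3(BJ)/def2-SVP in the gas phase, in enthalpy, above the separated molecules. The free energy of activation is the difference in free energy between the saddle point and the starting point, the quantity that enters a rate expression. The harmonic treatment answers with a 25.1 kcal/mol barrier at ωB97M-V/def2-TZVP//B3LYP-D3(BJ)/def2-SVP in the gas phase, in free energy (harmonic, 1 atm), above the separated molecules. The low modes need a second look, and their treatment gives a 25.5 kcal/mol barrier at ωB97M-V/def2-TZVP//B3LYP-D3(BJ)/def2-SVP in the gas phase, in free energy (low modes after Grimme, 1 atm), above the separated molecules. A change of standard state then leaves a 23.6 kcal/mol barrier at ωB97M-V/def2-TZVP//B3LYP-D3(BJ)/def2-SVP in the gas phase, in free energy (low modes after Grimme, 1 M), above the separated molecules.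

Is the separated pair the proper zero? The two partners can also settle into a complex at the reactant end of the path. That starting point yields a 17.8 kcal/mol barrier at ωB97M-V/def2-TZVP//B3LYP-D3(BJ)/def2-SVP in the gas phase, in electronic energy, above the complex of the two partners. Its counterpart for the last kind of energy is a 20.9 kcal/mol barrier at ωB97M-V/def2-TZVP//B3LYP-D3(BJ)/def2-SVP in the gas phase, in free energy (low modes after Grimme, 1 M), above the complex of the two partners. How far apart do the two zeros lie? Counted from the complex of the two partners the barrier in electronic energy at B3LYP-D3(BJ)/def2-SVP in the gas phase is 9.6 kcal/mol higher than counted from the separated molecules. The depth of the complex is no sharp number here: in a double-zeta basis close partners borrow each other's basis functions, and that lowers both the complex and the transition state by a few kcal/mol against the separated molecules.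

Where does the step lead? The path ends on a -44.4 kcal/mol reaction energy at ωB97M-V/def2-TZVP//B3LYP-D3(BJ)/def2-SVP in the gas phase, in electronic energy, between the minima at the two ends of the path. The geometry level gives a -41.9 kcal/mol reaction energy at B3LYP-D3(BJ)/def2-SVP in the gas phase, in electronic energy, between the minima at the two ends of the path. The free partners show a -54.3 kcal/mol reaction energy at ωB97M-V/def2-TZVP//B3LYP-D3(BJ)/def2-SVP in the gas phase, in electronic energy, between the separate, relaxed molecules of the two sides. The blind forecast of -41.0 kcal/mol for the reaction energy in electronic energy between the separate, relaxed molecules of the two sides at ωB97M-V/def2-TZVP//B3LYP-D3(BJ)/def2-SVP in the gas phase was 13.3 kcal/mol too high.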